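`[CH:3]#[N+:9][NH-:8].Fc1ccc([CH:2]=[O:7])cc1`

Start with the ring of five reacting atoms at the saddle point, C3, N9, N8, C2 and O7, in the step `[CH:3]#[N+:9][NH-:8].Fc1ccc([CH:2]=[O:7])cc1>>Fc1ccc([C@@H:2]2[NH:8][N:9]=[CH:3][O:7]2)cc1`. The step drawn here, read from left to right, is a 1,3-dipolar cycloaddition of a nitrile imine to a carbonyl group.

What are the two molecules? The nitrile imine `[CH:3]#[N+:9][NH-:8]` is a chain of three heavy atoms: C3, N9 and N8. C3 carries one hydrogen and a triple bond to N9. N9 carries the formal positive charge and has no substituent beyond its two neighbours in the chain. N8 carries one hydrogen and the formal negative charge, and a single bond joins it to N9. You see, then, a hydrogen at each end of the chain and no other group.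

And the partner? `[O:7]=[CH:2]c1ccc(F)cc1` is an aromatic aldehyde. Its carbonyl carbon C2 bears one hydrogen and a benzene ring, and the fluorine stands para to C2 on that ring. O7 has a double bond to C2 and carries nothing else. The benzene ring and its fluorine stand outside the bonds that change.

Which bonds change, then? Two bonds form, and each joins the nitrile imine to the aldehyde. C3-O7 is a new bond from the carbon end of the chain to the carbonyl oxygen. N8-C2 is a new bond from the nitrogen end of the chain to the carbonyl carbon. C3-N9 drops to a double bond, and O7-C2 drops to a single bond.

What is new in the product `Fc1ccc([C@@H:2]2[NH:8][N:9]=[CH:3][O:7]2)cc1`? It has a five-membered ring of C2, N8, N9, C3 and O7 with no formal charges, and C2 is now a stereocentre bearing hydrogen, the fluorophenyl group, N8 and O7, drawn as one configuration.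

B3LYP-D3(BJ)/def2-SVP for energies, geometries and harmonic frequencies alike, ideal gases at 298.15 K and 1 atm each; in this class two molecules meet at the saddle point, and barriers count from the separated molecules. A Gibbs free energy of activation adds to the electronic barrier the changes in zero-point energy, thermal enthalpy and, times minus the temperature, entropy. 5.3 kcal/mol in electronic energy, 18.3 kcal/mol in free energy: a correction of +13.0 kcal/mol. The entropy term alone comes to +12.2 kcal/mol: at the saddle point two molecules move as one unit, and free motion has turned into vibration. Four in five of 39 counted reactions of the class show a correction from +12.8 kcal/mol to +14.8 kcal/mol, median +13.7 kcal/mol; here it lies inside that range. Among these reactions a correction of +13.7 kcal/mol brought the electronic barrier to the one in free energy, within a margin of 1.1 kcal/mol, in at least four cases in five. For this reaction the sum is 19.0 kcal/mol, the computed barrier 18.3 kcal/mol: a gap of 0.7 kcal/mol, inside the margin.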